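One partner is `C/[N+:9]([O-:8])=[CH:7]/c1cccc(C#N)c1`. C7 carries one hydrogen and an aryl ring with a cyano group in the meta position, and it is double-bonded to N9. N9 carries a methyl group and a formal positive charge, and it is also bonded to O8, which carries a formal negative charge. The other partner is `CC(=O)[C:6]#[CH:5]`, a triple bond C6-C5 with an acetyl group on C6 and a hydrogen on C5. The drawn product is `CC(=O)[C:6]1=[CH:5][O:8][N:9](C)[C@@H:7]1c1cccc(C#N)c1`.

As drawn, from left to right, this step is a 1,3-dipolar cycloaddition of a nitrone to an alkyne.

Two bonds form, C7-C6 and O8-C5, and they close a five-membered ring of C6, C5, O8, N9 and C7. C7-N9 drops to a single bond. C6-C5 is drawn triple on the left and double on the right. The acetyl group stays on C6, the aryl ring stays on C7, and N9 keeps its methyl group. The formal charges on N9 and O8 are gone in the drawn product, and O8 is now bonded to both N9 and C5.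

The saddle point and the minima on both sides were optimised at B3LYP-D3(BJ)/def2-SVP, and at the saddle point the reacting atoms form a ring of five atoms. Every other level in this account is a single point on those geometries. A chemist reading a paper meets a barrier as one number with a level attached, and here that number can be read at four levels. How high is the barrier to reach that ring? What do the other levels give? How far do their numbers stand from the first one?

The level is B3LYP-D3(BJ)/def2-SVP in the gas phase, the energies are given in electronic energy and a barrier is counted from the separated molecules, unless something else is named. For the climb to the saddle point, the calculation gives a 4.7 kcal/mol barrier above the separated molecules, in electronic energy at B3LYP-D3(BJ)/def2-SVP in the gas phase.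

Now the other levels, one functional after another, one basis set after another. The first single point gives a 14.9 kcal/mol barrier above the separated molecules, in electronic energy at B3LYP/def2-SVP//B3LYP-D3(BJ)/def2-SVP in the gas phase. The second comes to a 9.2 kcal/mol barrier above the separated molecules, in electronic energy at B3LYP-D3(BJ)/def2-TZVP//B3LYP-D3(BJ)/def2-SVP in the gas phase. The third yields a 6.8 kcal/mol barrier above the separated molecules, in electronic energy at ωB97X-D/def2-SVP//B3LYP-D3(BJ)/def2-SVP in the gas phase.

Now the reaction energies, from the drawn partners to the drawn product. The starting number is a -53.6 kcal/mol reaction energy between the separate, relaxed molecules of the two sides, in electronic energy at B3LYP-D3(BJ)/def2-SVP in the gas phase. The first single point has a -45.2 kcal/mol reaction energy between the separate, relaxed molecules of the two sides, in electronic energy at B3LYP/def2-SVP//B3LYP-D3(BJ)/def2-SVP in the gas phase. The second has a -46.1 kcal/mol reaction energy between the separate, relaxed molecules of the two sides, in electronic energy at B3LYP-D3(BJ)/def2-TZVP//B3LYP-D3(BJ)/def2-SVP in the gas phase. The third has a -59.5 kcal/mol reaction energy between the separate, relaxed molecules of the two sides, in electronic energy at ωB97X-D/def2-SVP//B3LYP-D3(BJ)/def2-SVP in the gas phase.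

How far does each barrier stand from the number at the level of the geometries? Take the dispersion term: at B3LYP-D3(BJ)/def2-SVP, in electronic energy, the D3(BJ) dispersion term lowers the barrier, counted from the separated molecules, by 10.2 kcal/mol. For the second single point, from B3LYP-D3(BJ)/def2-SVP to B3LYP-D3(BJ)/def2-TZVP//B3LYP-D3(BJ)/def2-SVP the barrier, counted from the separated molecules, rises by 4.5 kcal/mol; both barriers are in electronic energy in the gas phase. For the third, from B3LYP-D3(BJ)/def2-SVP to ωB97X-D/def2-SVP//B3LYP-D3(BJ)/def2-SVP the barrier, counted from the separated molecules, rises by 2.1 kcal/mol; both barriers are in electronic energy in the gas phase.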